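The bonds to be made and broken are named by the atom labels of the reaction as drawn: `CC(=O)[N-:7][N+:6](C)=[CH2:9].CN(C)[CH:8]=[CH2:4]>>CC(=O)[N:7]1[N:6](C)[CH2:9][C@H:8](N(C)C)[CH2:4]1`. As drawn, from left to right, this step is a 1,3-dipolar cycloaddition of an azomethine imine to an alkene.

Two bonds form, C9-C8 and N7-C4. C9-N6 drops to a single bond, and C8-C4 drops to a single bond. On the left, `[CH2:9]=[N+:6](C)[N-:7]C(C)=O` is the azomethine imine: its middle atom N6 carries the positive formal charge, a methyl group and a double bond to the methylene end C9. N6 is also bonded to N7, which carries the negative formal charge and an acetyl group. The partner `[CH2:4]=[CH:8]N(C)C` is the alkene: C8 carries one hydrogen and the dimethylamino group, and C4 is its methylene end. On the right, `CC(=O)[N:7]1[CH2:4][C@@H:8](N(C)C)[CH2:9][N:6]1C` is a neutral molecule with a five-membered ring of N7, N6, C9, C8 and C4. N7 has three neighbours in the product: N6, C4 and the acetyl carbon. N6 has N7, C9 and the methyl carbon. C8 has four neighbours, namely C9, C4, one hydrogen and the dimethylamino nitrogen, and it is drawn with one defined configuration.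

The comparison is of electronic energies in the gas phase; the geometries come from B3LYP-D3(BJ)/def2-SVP and stay the same at both levels; a reaction energy is the difference between the separate, relaxed molecules of the two sides. For this step the calculation gives a reaction energy of -39.6 kcal/mol at M06-2X/def2-TZVP and of -42.4 kcal/mol at ωB97M-V/def2-TZVP; the shift is -2.8 kcal/mol. Over 238 counted steps of this class, the shift has its median at -2.9 kcal/mol; -3.4 kcal/mol to -2.3 kcal/mol holds eight of ten; this step is among those counted and lies inside that span. Given a further step of the class, the class's rule gives its reaction energy at ωB97M-V/def2-TZVP as the one at M06-2X/def2-TZVP less 2.9 kcal/mol, usually to within 0.6 kcal/mol, that span's farthest reach from its median; the margin tells how well the one level can stand in for the other in this class, not how accurate either is. This step by the rule: -39.6 kcal/mol less 2.9 kcal/mol comes to -42.5 kcal/mol; the calculation at ωB97M-V/def2-TZVP has -42.4 kcal/mol, 0.1 kcal/mol away, inside the margin.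

How often such an estimate holds was counted on some computed cases of the class; for further cases it may hold less often.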